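A blind forecaster had the structures of this step, the bonds that change, the level and the medium in view, and saw no number of the calculation. The step as drawn is `Cl[C:2]([CH:9]=[CH2:3])=[CH2:1].c1cncc(C[CH:5]=[O:8])c1>>Cl[C:2]1=[CH:9][CH2:3][C@@H:5](Cc2cccnc2)[O:8][CH2:1]1`. The step drawn here, read from left to right, is a hetero-Diels-Alder reaction of a diene with a heterodienophile. Partner A is `[CH2:3]=[CH:9][C:2](=[CH2:1])Cl`, which bears C1, C2, C3 and C9, and partner B is `[O:8]=[CH:5]Cc1cccnc1`, which bears C5 and O8.

The drawing alone settles a good deal. In partner A, C2 carries the chlorine and is joined to C1 by a double bond and to C9 by a single bond. C9 is doubly bonded to C3, so partner A has two methylene ends, C1 and C3. In partner B, C5 is the carbonyl carbon, doubly bonded to O8 and joined through a methylene group to a pyridine ring. Two bonds form: C3-C5 and C1-O8. C5-O8 drops to a single bond, and so do C3-C9 and C2-C1, while C9-C2 rises to a double bond. The product ring holds six atoms, namely O8, C1, C2, C9, C3 and C5. The chlorine stays on C2, and the pyridine ring stays outside the new ring, linked to C5 through its methylene group. What the drawing leaves open is the height of the climb and the look of the saddle point.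

The forecaster reasoned that an unactivated aldehyde would be a poor partner for a simple diene. It expected the barrier to stand above that of an all-carbon addition to an activated alkene. The forecaster thought that the chlorine on C2 would do little to speed the addition, and that the remote pyridylmethyl group would do little more. For the forming bonds, the forecaster expected C3-C5 to have an ordinary length for a forming carbon-carbon bond. The forecaster reasoned that C1-O8 would trail, since oxygen should be the less electrophilic end of the carbonyl group. It expected that bond to be the longer of the two in spite of its shorter final length. The forecaster concluded that the transition state would be central from the barrier it expected and the modest reaction energy it assumed.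

The energies come next, and unless something else is named, barriers are counted from the separated molecules and given in electronic energy, in the gas phase, at ωB97M-V/def2-TZVP//B3LYP-D3(BJ)/def2-SVP. The climb splits into what each partner pays to deform and what their contact returns: the 26.8 kcal/mol of electronic energy to distort partner A, the 14.5 kcal/mol of electronic energy to distort partner B and the electronic interaction energy of -21.1 kcal/mol between them add up to the barrier of 20.2 kcal/mol in electronic energy above the separated molecules at B3LYP-D3(BJ)/def2-SVP in the gas phase. The electronic distortion energy of partner B at B3LYP-D3(BJ)/def2-SVP in the gas phase, 14.5 kcal/mol, is smaller than that of partner A, 26.8 kcal/mol. A continuum medium shifts this barrier: at B3LYP-D3(BJ)/def2-SVP, in electronic energy, a conductor-like polarizable continuum model of toluene in place of the gas phase raises the barrier, counted from the separated molecules, by 1.2 kcal/mol, and at B3LYP-D3(BJ)/def2-SVP, in electronic energy, a conductor-like polarizable continuum model of acetonitrile in place of the gas phase raises the barrier, counted from the separated molecules, by 2.3 kcal/mol. The choice of functional and basis set matters as well: one set of structures, the saddle point and the minima on both sides as optimised at B3LYP-D3(BJ)/def2-SVP, gives a barrier in electronic energy above the separated molecules in the gas phase of 20.2 kcal/mol at B3LYP-D3(BJ)/def2-SVP, 18.3 kcal/mol at B3LYP-D3(BJ)/6-31G(d), 21.8 kcal/mol at M06-2X/6-31G(d), 25.1 kcal/mol at ωB97X-D/6-311+G(d,p) and 25.9 kcal/mol at ωB97M-V/def2-TZVP. The blind forecast of 27.0 kcal/mol for the barrier in electronic energy above the separated molecules at ωB97M-V/def2-TZVP//B3LYP-D3(BJ)/def2-SVP in the gas phase proved 1.1 kcal/mol too high, which counts as a hit. The overall balance of the step is a reaction energy of -29.6 kcal/mol between the separate, relaxed molecules of the two sides, in electronic energy at ωB97M-V/def2-TZVP//B3LYP-D3(BJ)/def2-SVP in the gas phase.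

In the exo transition state the reacting atoms form a ring of six atoms. This saddle point has a single imaginary frequency of 558i cm-1, and along the path the bonds change in one stage. Of the stretching of the two forming bonds in the imaginary mode, C3-C5 makes up 61%. The optimised structure has a C3-C5 distance of 2.05 Å at the transition state. The forecast of 2.10 Å for C3-C5 proved 0.05 Å too long, which counts as a hit. The carbon-oxygen partner of that bond stands at a C1-O8 distance of 2.03 Å. The forecast of 2.30 Å for C1-O8 proved 0.27 Å too long. The path ends with a C3-C5 distance of 1.53 Å at the product end of the path and a C1-O8 distance of 1.41 Å.

The look of the saddle point needs a measure of bonding, and the charges are IAO charges and the bond orders are of Wiberg's kind, in the IAO basis, at B3LYP-D3(BJ)/def2-SVP. The two new bonds show a C3-C5 bond order of 0.47 at the transition state and a C1-O8 bond order of 0.36. The carbon framework of the diene shows a C3-C9 bond order of 1.42, a C9-C2 bond order of 1.39 and a C2-C1 bond order of 1.44, and the carbonyl group has a C5-O8 bond order of 1.44. Measured against the two ends of the path, C3-C5 stands at 47% of its change in bond order, and C1-O8 stands at 37% of its change in bond order. On average the two forming bonds stand at 42% of their change in bond order, with a synchronicity of 0.89 at the transition state. The blind forecast that the transition state would be central holds: this is a central transition state.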